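`CC[C:8](C)=[N+:1]=[N-:7].O=C(C(F)(F)F)[CH:5]=[CH2:2]`

Two new bonds have to be made in this reaction: C8-C2 forms and N7-C5 forms, and no bond of the drawn structures is cut outright. The partners are `CC[C:8](C)=[N+:1]=[N-:7]` and `O=C(C(F)(F)F)[CH:5]=[CH2:2]`. In the diazo compound C8 carries an ethyl and a methyl group and is joined by a double bond to N1, which bears the formal positive charge; the terminal N7 bears the formal negative charge. In the second partner the methylene end C2 is joined by a double bond to C5, and C5 carries the ketone group with its trifluoromethyl substituent. The product is `CC[C@@:8]1(C)[N:1]=[N:7][C@H:5](C(=O)C(F)(F)F)[CH2:2]1`, a ring of five members in which C8, N1, N7, C5 and C2 are linked in turn. As drawn, C8-N1 drops to a single bond and C2-C5 drops to a single bond, while the two nitrogen atoms remain joined by a double bond in the ring. At the saddle point the reacting atoms form a ring of five atoms, and the ketone's carbonyl group is s-cis to the reacting C2-C5 double bond.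

The drawn structures leave several things open. How many stages does the path have? Where in the stretch of bond change does the transition state lie? Do the two new bonds close side by side, or one after the other? How high is the barrier?

Two conventions are needed to follow the path. For the bonds, bond orders are Wiberg bond orders in the IAO basis. For the energies, the level is B3LYP-D3(BJ)/def2-SVP in the gas phase and the energies are given in electronic energy, unless something else is named; a barrier is counted from the complex of the two partners.

On the number of stages, the path has a single stage. The path can then be followed from the reactant end, with attention on the two distances that have to close, from C8 to C2 and from N7 to C5. On the reactant side of the summit, at 24% of the stretch of the path in which the bonds change the electronic energy at B3LYP-D3(BJ)/def2-SVP in the gas phase is 4.3 kcal/mol above the complex of the two partners, with C8-C2 at 2.26 Å (bond order 0.29), N7-C5 at 2.61 Å (0.11). The next thing to locate is the summit itself, and the computed profile settles it: the transition state lies at 31% of the stretch of the path in which the bonds change. There the climb comes out as a 4.6 kcal/mol barrier in electronic energy above the complex of the two partners at B3LYP-D3(BJ)/def2-SVP in the gas phase. A single-point energy on the same geometry gives a 5.4 kcal/mol barrier in electronic energy above the complex of the two partners at ωB97M-V/def2-TZVP//B3LYP-D3(BJ)/def2-SVP in the gas phase.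

Beyond the summit the thing to look at is again the pair of closing contacts, now on the product side, together with the energy relative to the complex. In the calculation, at 76% of the stretch of the path in which the bonds change the electronic energy at B3LYP-D3(BJ)/def2-SVP in the gas phase is 13.1 kcal/mol below the complex of the two partners, with C8-C2 at 1.60 Å (bond order 0.91), N7-C5 at 2.06 Å (0.54). The lengths and bond orders of the two points can be set side by side by the reader, bond by bond. What remains is the question of sequence for the two new bonds, and here the calculation is plain: along the path N7-C5 lags behind C8-C2.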